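Notes on one step, read off the drawing: `C[c:6]1o[cH:2][c:9](O)[c:4]1N>>C[C@@:6]12O[C@@H:2]1[C:9](O)=[C:4]2N`. Groups at the reacting atoms: C6 carries a methyl group, C4 next to it carries an amino group, C9 carries a hydroxyl group, and C2 carries a hydrogen. C6 and C2 are also the two carbons bonded to the ring oxygen, which has no label of its own. A class means here the same pattern of bonds that form, break or change their order, between the same elements; its members are steps of two public data sets, computed anew.

The reactant `C[c:6]1o[cH:2][c:9](O)[c:4]1N` is a furan, a five-membered ring of four carbons and one oxygen, with a substituent on each carbon apart from the one hydrogen-bearing position. Written with localised bonds, its double bonds are C6-C4 and C9-C2, and C9-C4 is the single bond joining them. C6 and C2 are both attached to the oxygen and have no bond to each other. The molecule is neutral, with no formal charges, and it is the only species on the left: this is a ring closure inside one molecule, and the product is an isomer. No hydrogen shifts and no atom leaves.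

The changes, bond by bond: C6-C2 forms, a new carbon-carbon bond across the ring. C9-C2 drops to a single bond. C6-C4 drops to a single bond. C9-C4 rises to a double bond. None of the bonds of the furan ring breaks.

The product `C[C@@:6]12O[C@@H:2]1[C:9](O)=[C:4]2N` has a three-membered ring of oxygen and two carbons and a four-membered ring of carbons, and these two rings share one bond. That shared bond is the new C6-C2, and both of its carbons are drawn as stereocentres. The amino and hydroxyl groups now stand on the two ends of the double bond C9-C4.

Gas phase, electronic energies, barriers from the minimum at the reactant end of the path; the geometries come from B3LYP-D3(BJ)/def2-SVP. -1.8 kcal/mol: by so much this step's barrier moves from M06-2X/def2-TZVP, 91.9 kcal/mol, to ωB97M-V/def2-TZVP, 90.1 kcal/mol. Among the 59 steps of its class computed alike the median move is -1.2 kcal/mol; between -2.1 kcal/mol and -0.6 kcal/mol lie eight of ten: this step lies inside that span. For a next step of this class computed alike: add the class's median to the barrier at M06-2X/def2-TZVP and allow for 0.9 kcal/mol: in eight of ten or more of these steps the sum lay that near the barrier at ωB97M-V/def2-TZVP. For this step the sum is 90.7 kcal/mol and the barrier at ωB97M-V/def2-TZVP 90.1 kcal/mol: 0.6 kcal/mol apart, within the allowance; without the median added the miss is 1.8 kcal/mol; this step is one of the 59 steps counted.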